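Start with the groups at the reacting atoms, as the step is drawn: `C/[N:8]=[C:3](C)/[CH:5]=[CH:4]\[O:9][SiH:1](C)C>>C[N:8](/[C:3](C)=[CH:5]\[CH:4]=[O:9])[SiH:1](C)C`. Si1 carries one hydrogen and two methyl groups, and on the left it is bonded to O9. N8, at the other end of the chain, carries a methyl group, and the neighbouring C3 carries another. The step drawn here, read from left to right, is a 1,5-shift of a silyl group from oxygen to nitrogen. What is the molecule on the left? You have `C/[N:8]=[C:3](C)/[CH:5]=[CH:4]\[O:9][SiH:1](C)C`, an open chain with an imine at the N8 end and a silyl enol ether at the O9 end. And on the right? You have `C/[C:3](=[CH:5]/[CH:4]=[O:9])[N:8](C)[SiH:1](C)C`, a single open chain with an aldehyde at the O9 end and a silylated amine nitrogen at the N8 end. Which bonds are new, and which are gone? You count one of each: N8-Si1 forms, and O9-Si1 breaks. What do you see when you read along the chain from N8 to O9? N8-C3 drops to a single bond. C3-C5 rises to a double bond. C5-C4 drops to a single bond. C4-O9 rises to a double bond. And the two ends of the chain on the right? You find O9 as a carbonyl oxygen, and N8 with three single bonds. Both reaction energies are differences between the reactant and the product, each at its lowest located minimum, product side less reactant side; energies, geometries and harmonic frequencies alike come from B3LYP-D3(BJ)/def2-SVP, gas phase; in this class one molecule becomes another. In electronic energy the reaction energy is 2.0 kcal/mol, with zero-point energy 2.7 kcal/mol: this step's correction comes to +0.7 kcal/mol. Every vibration keeps some energy even at absolute zero, its zero-point energy; the number of molecules stays the same, so no free motion is traded for vibration: the correction comes from vibrations that have grown stiffer or softer. Leaving the class aside and counting all 14,077 computed steps in which one molecule becomes another, none larger than 26 non-hydrogen atoms, the median correction is 0.0 kcal/mol, four in five from -0.9 kcal/mol to +1.8 kcal/mol; for a step whose class is not counted, that gives: the electronic reaction energy as it stands, margin 1.8 kcal/mol. Narrowed to this class (66 counted steps) the median correction is +0.7 kcal/mol and four in five fall between +0.3 kcal/mol and +1.0 kcal/mol; this step lies inside that range. The class's rule gives a further step's reaction energy with zero-point energy as its electronic reaction energy plus 0.7 kcal/mol, give or take 0.4 kcal/mol, that range's farthest reach from its median; what the margin covers is the correction's spread, not the error of a reaction energy. On this step the coarser rule adds nothing: 2.0 kcal/mol against 2.7 kcal/mol computed, 0.7 kcal/mol apart, inside the coarser rule's margin of 1.8 kcal/mol. The class's rule on this step: 2.0 kcal/mol plus 0.7 kcal/mol gives 2.7 kcal/mol, which is the computed value to the tenth; on this step the class's rule is the closer of the two.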